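Take `[H]/N=C\[CH:4]([NH:5]C)[NH:8][CH3:2]>>[H]/N=C\[CH:4]=[N:8]\[H].C[NH:5][CH3:2]`: C2-N5 forms, C2-N8 breaks and N5-C4 breaks. The class of this step gathers steps that start from one molecule, drawn from a public data set and recomputed alike, in each of which, as here, a carbon-nitrogen bond forms, two carbon-nitrogen bonds break and a carbon-nitrogen single bond becomes a double bond. For the class it counts which bonds change and which of them share an atom, nothing else in the molecule; no member has more than 10 non-hydrogen atoms.

What do you start from? One open-chain molecule built around C4. This carbon carries one hydrogen, the nitrogens N5 and N8, and a further carbon that bears one hydrogen and a double bond to a nitrogen with its own hydrogen. N5 and N8 each carry one hydrogen and one methyl group, and the methyl carbon on N8 is C2. Which of the two nitrogens stays on C4? N8 stays and N5 leaves. And where does C2 go? It passes from N8 to N5, the nitrogen that is leaving C4. The reacting atoms C2, N5, C4 and N8 form a ring of four atoms at the saddle point. What comes out? Two molecules. In one, C4-N8 rises to a double bond, which gives a two-carbon chain with a carbon-nitrogen double bond at each end; C4 and N8 now each bear one hydrogen. The other is dimethylamine, where N5 bears two methyl groups, C2 among them, and its hydrogen.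

Geometries from B3LYP-D3(BJ)/def2-SVP; on them electronic energies in the gas phase, barriers from the minimum at the reactant end of the path. The barrier of this step: 87.3 kcal/mol at M06-2X/def2-TZVP; 85.1 kcal/mol at ωB97M-V/def2-TZVP; the move, -2.2 kcal/mol. The class's own record, 162 steps computed alike: a median move of -1.2 kcal/mol, eight of ten from -1.9 kcal/mol to -0.5 kcal/mol: this step lies under the lower end of that span. Take the barrier at M06-2X/def2-TZVP of a next step computed alike and add the median of its class; the barrier at ωB97M-V/def2-TZVP should lie within 0.7 kcal/mol of that: the sum lay that near in eight of ten or more of the steps counted. If nothing is added, this step's barrier at M06-2X/def2-TZVP is 2.2 kcal/mol off the one at ωB97M-V/def2-TZVP; adding the median gives 86.1 kcal/mol and leaves 1.0 kcal/mol: outside the allowance. This step is itself among the 162 steps counted.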